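What is the barrier of the step `c1ccoc1-c1c2c(c[c:2]([Cl:4])n1)n(cc2)Cc1ccc(OC)cc1.C[NH:8]C>>n1(ccc2c(-c3occc3)n[c:2]([NH+:8](C)C)cc21)Cc1ccc(cc1)OC.[Cl-:4]`, and how many numbers can rightly carry that name?

The bond C2-N8 forms and the bond C2-Cl4 breaks. C2 is the ring carbon of the substrate that bears chlorine, and it stands next to the ring nitrogen; N8 is the nitrogen of the dimethylamine, which carries two methyl groups and one hydrogen. Both reactants are neutral as drawn. In the products N8 bears those two methyl groups and its hydrogen, is bonded to C2 and has a formal positive charge, and the chlorine stands apart as chloride with a formal negative charge. The change drawn is an attack by a neutral amine at a chlorine-bearing heteroaryl carbon.

How high does the saddle point of this step stand? Does that height change with the kind of energy? And from which zero is it counted?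

An answer needs a convention: the zero is the separated molecules, with gas-phase electronic energy, if nothing else is said. Both geometries and energies were computed with the neural network potential OrbMol v2.

For the substrate and the dimethylamine the calculation finds a 26.5 kcal/mol barrier in electronic energy above the separated molecules. The barrier is that of one starting conformer.

The next kind of energy in this answer is free energy, with a particular treatment of soft vibrations. The treatment of low modes after Grimme gives each vibration an entropy between that of a harmonic oscillator and that of a free rotor, closer to the rotor the softer the vibration, while zero-point energy and enthalpy stay harmonic. Free energy (298 K, 1 atm, Grimme's treatment of low modes) in place of electronic energy raises the barrier from the isolated molecules by 13.5 kcal/mol. The step then carries a 40.0 kcal/mol barrier in free energy above the isolated molecules.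

That leaves the zero. Two partners offer two candidates: the separate molecules, and the substrate and the dimethylamine held together as one bound pair at a minimum. From the complex of the two partners the electronic barrier is 5.3 kcal/mol higher than from the separated molecules. On this count this step shows a 31.8 kcal/mol barrier in electronic energy above the partners' complex. The free energy of the same saddle point gives a 33.4 kcal/mol barrier in free energy above the complex of the two partners.

What remains is the energy of the step as a whole. The step has a reaction energy that comes to -18.5 kcal/mol in electronic energy from the first minimum to the last, the products staying together as an ion pair (a count that starts at the reactant complex). The potential imitates ωB97M-V in def2-TZVPD. A fit to DFT on like steps lowered the energy of the saddle point by three tenths of a kcal/mol.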